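`CC[C@@:3]1(c2ccccc2Cl)[CH2:9][C:7](=O)[O:1]1`

Notes to self, starting with what sits where. The reactant is a four-membered lactone ring with a lot hanging off one corner. C3 carries an ethyl group and an ortho-chlorophenyl group, and it is bonded to O1 and C9 as well, so it has four different neighbours and is a stereocentre as drawn. C9 is a plain methylene with nothing on it. C7 is the lactone carbonyl carbon, bonded to O1 and C9 and holding its own carbonyl oxygen outside the ring. The chlorine stands on the aromatic ring, on the carbon next to the one attached to C3.

The step as drawn: `CC[C@@:3]1(c2ccccc2Cl)[CH2:9][C:7](=O)[O:1]1>>CC[C:3](c1ccccc1Cl)=[O:1].O=[C:7]=[CH2:9]`

The step drawn here, read from left to right, is a [2+2] cycloreversion of a beta-lactone to a ketene and a carbonyl compound.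

Reading the two sides against each other: C9-C3 breaks and O1-C7 breaks. C3-O1 rises to a double bond, and C9-C7 rises to a double bond. The ethyl and chlorophenyl groups stay on C3, which ends up as the carbon of a ketone with O1 as its oxygen. C7 and C9 go off as ketene, and the old carbonyl oxygen stays on C7. The stereocentre is gone on the product side.

Now what the forecaster made of this from the structures alone. The forecaster thought that breaking two sigma bonds would cost more than the opening of the ring could give back, and it judged ketene an unstable thing to form. The products should lie high above the reactant, so the transition state should come late. The forecaster pictured both bonds stretched there and the new double bonds partly formed.

For the sequence, the forecaster reasoned that C9-C3 would change before O1-C7. Stretching C9-C3 would put positive charge on C3 next to the oxygen lone pair, and negative charge would spread from C9 onto the carbonyl at C7. The forecaster reasoned that C3 would bear this well as a tertiary benzylic carbon. Stretching O1-C7 first would leave an isolated alkoxide and a positive acyl carbon, and the forecaster judged that less favorable. The forecaster expected one concerted passage through a single transition state, with no intermediate along the way. The forecaster also guessed a value for the barrier.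

Now the path itself, and the conventions for everything below. Unless something else is named, an energy here is an electronic energy at B3LYP-D3(BJ)/def2-SVP in the gas phase, and a barrier is counted from the minimum at the reactant end of the path. The bond orders are of Wiberg's kind, in the IAO basis and the charges are IAO charges.

The things to watch are the two ring bonds that break, since each one can be followed by its length and its bond order. What do they look like at the first point worth stopping at?

4% into the stretch of the path in which the bonds change, the electronic energy at B3LYP-D3(BJ)/def2-SVP in the gas phase stands at 19.6 kcal/mol above the minimum at the reactant end of the path; C9-C3 is 1.68 Å long (bond order 0.91), O1-C7 is 1.39 Å long (0.97).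

Where along the way does the top of the climb come?

The transition state comes at 58% of the stretch of the path in which the bonds change. The blind forecast that the transition state would be late does not hold: judged by how far the bond changes have come, the transition state is central.

How high is that saddle point? The calculation gives a barrier of 51.0 kcal/mol in electronic energy above the minimum at the reactant end of the path at B3LYP-D3(BJ)/def2-SVP in the gas phase. Right beside it goes a barrier of 57.2 kcal/mol in electronic energy above the minimum at the reactant end of the path at ωB97M-V/def2-TZVP//B3LYP-D3(BJ)/def2-SVP in the gas phase. On the height, the blind forecast of 48.0 kcal/mol for the barrier in electronic energy above the minimum at the reactant end of the path at B3LYP-D3(BJ)/def2-SVP in the gas phase lies 3.0 kcal/mol under the calculated value.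

Next question for these notes: do the two ring bonds change as one, or one after the other? Look at the saddle point first. At the transition state, C9-C3 is further along than O1-C7. Then take each bond over the whole stretch. C9-C3 is half changed at 45% of the stretch of the path in which the bonds change, and O1-C7 is half changed at 62% of that stretch. Turning to the sequence, the blind forecast that C9-C3 would change before O1-C7 along the path has the numbers leaning in its favor: they put C9-C3 ahead, though not by enough on every measure for a firm call. For the shape of the profile, the forecast that the path would run in one stage holds: the path runs in one stage.

Past the saddle point, the same two ring bonds are worth one more look.

76% into the stretch of the path in which the bonds change, the electronic energy at B3LYP-D3(BJ)/def2-SVP in the gas phase stands at 46.4 kcal/mol above the minimum at the reactant end of the path; C9-C3 is 2.57 Å long (bond order 0.09), O1-C7 is 1.87 Å long (0.30).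

At 76% of that stretch the path is not yet at its end: the energy there lies 20.4 kcal/mol above the minimum at the product end of the path. The whole step carries a reaction energy of 26.0 kcal/mol in electronic energy between the minima at the two ends of the path at B3LYP-D3(BJ)/def2-SVP in the gas phase.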